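Two bonds are at stake in `C[B:8](C)[C@H:3]1[CH:5]=[CH:6][CH:1]=[C:7]1c1cccc(Cl)c1>>C[B:8](C)[C@@H:5]1[CH:3]=[C:7](c2cccc(Cl)c2)[CH:1]=[CH:6]1`: B8-C5 forms and B8-C3 breaks. The step drawn here, read from left to right, is a [1,5]-sigmatropic shift of a boryl group around a cyclopentadiene ring. The reactant is a cyclopentadiene whose five ring carbons, C3, C5, C6, C1 and C7, are joined in that order, with the ring closed by the bond from C7 back to C3. C3 is the one saturated ring carbon. It carries a hydrogen and the boron atom B8, and B8 in turn carries two methyl groups, giving a three-coordinate boron. The two ring double bonds are C5-C6 and C1-C7, linked by the single bond C6-C1. C7, the neighbour of C3 on one side, bears a chlorophenyl ring in which the chlorine stands meta to the point of attachment. C5, the neighbour of C3 on the other side, bears a hydrogen, as do C6 and C1. The atom that receives B8 is C5, the ring neighbour without the aryl group. Four ring bonds change order in the same step: C3-C7 rises to a double bond and C6-C1 rises to a double bond, while C5-C6 drops to a single bond and C1-C7 drops to a single bond. No bond to the methyl groups or to the chlorophenyl ring changes. The product is again a cyclopentadiene, with the chlorophenyl ring still on C7; what is new is C5 as its saturated ring carbon, bearing B8 and a hydrogen, and C3 as an alkene carbon bearing a hydrogen. On geometries from B3LYP-D3(BJ)/def2-SVP throughout: electronic energies in the gas phase, with barriers from the reactant at its lowest located minimum. At B3LYP/def2-SVP this step's barrier is 4.2 kcal/mol, at B3LYP-D3(BJ)/def2-SVP 5.0 kcal/mol: a move by +0.8 kcal/mol. Over 38 steps of the class, computed alike, that change has a median of +0.1 kcal/mol; its middle eight tenths run from -0.9 kcal/mol to +0.8 kcal/mol: this step lies at the upper edge of that span. A small median move, +0.1 kcal/mol: what counts on a next step of this class computed alike is the allowance, 1.0 kcal/mol around the barrier at B3LYP/def2-SVP with the median added: it held in eight of ten or more of these steps. This step's own sum, 4.3 kcal/mol, misses its barrier at B3LYP-D3(BJ)/def2-SVP by 0.7 kcal/mol: within the allowance; without the median added the miss is 0.8 kcal/mol; this step is one of the 38 steps counted.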